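`C[C:4](=[C:8](C)C)[NH:5][C:7](=O)O`

The bond C7-C8 has to be made and the bond N5-C7 has to be broken in the step `C[C:4](=[C:8](C)C)[NH:5][C:7](=O)O>>[H]/[N:5]=[C:4](/C)[C:8](C)(C)[C:7](=O)O`. Its class: steps of two public data sets, computed anew, in which bonds between the same elements form, break and change their order in the same pattern. The reactant is a carbamic acid whose nitrogen, N5, stands on an alkene carbon. N5 carries one hydrogen and two carbon neighbours: C7, the carbon of the acid group, and C4, one end of the carbon-carbon double bond to C8. Besides N5, C7 bears a carbonyl oxygen and a hydroxyl group. Besides N5 and C8, C4 bears a methyl group. C8 bears two methyl groups, and the alkene thus has four substituents and no hydrogen at either end. The labelled atoms form a chain that runs from C7 through N5 and C4 to C8, and the two ends of this chain are the atoms that become bonded. The acid group passes from N5 to C8, across the unit of N5, C4 and C8. At the saddle point the reacting atoms C7, N5, C4 and C8 form a ring of four atoms. N5-C4 rises to a double bond and C4-C8 drops to a single bond. No bond to hydrogen changes: the hydrogen on N5 stays there, and the hydroxyl group of the acid stays whole. The product is an imine that carries a carboxylic acid group. New in it are the C7-C8 bond and the double bond between N5 and C4. C8 now bears four carbon neighbours: two methyl carbons, C4 and C7. Counted from the minimum at the reactant end of the path: electronic energies, gas phase, geometries from B3LYP-D3(BJ)/def2-SVP throughout. From B3LYP/def2-SVP to B3LYP-D3(BJ)/def2-SVP this step's barrier goes from 87.4 kcal/mol to 85.4 kcal/mol: by -2.0 kcal/mol. In its class, 196 steps computed alike, the same change comes to -0.1 kcal/mol in the median and to between -1.3 kcal/mol and +0.7 kcal/mol in eight of ten: this step lies under the lower end of that span. A small median move, -0.1 kcal/mol: what counts on a next step of this class computed alike is the allowance, 1.2 kcal/mol around the barrier at B3LYP/def2-SVP with the median added: it held in eight of ten or more of these steps. This step's own sum, 87.3 kcal/mol, misses its barrier at B3LYP-D3(BJ)/def2-SVP by 1.9 kcal/mol: more than the allowance; with nothing added the two barriers lie 2.0 kcal/mol apart; this step is one of the 196 steps counted.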